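Look at the reactant as drawn, `N[CH:5]([CH:3]=O)[CH:2]1C[C:9]1=O`. C5 is a saturated carbon with three things on it besides its hydrogen: an amino group, the formyl carbon C3 and the ring carbon C2. C2 belongs to a three-membered ring whose other members are a methylene group and C9, and C9 is the carbon of a ketone. So an aldehyde and an amine share one carbon, and that carbon hangs on a cyclopropanone.

Now the product, `N/[CH:5]=[CH:2]\C[C:9](=O)[CH:3]=O`. The ring is gone and the molecule is an open chain. The amino group sits on C5 as it did in the reactant. C5 and C2 are joined by a double bond, and the methylene group links C2 to C9. C9 carries the formyl carbon C3, and the ketone and the aldehyde stand side by side.

Setting the two drawings next to each other gives the list of changes. C9-C2 breaks, which opens the ring. C3-C5 breaks, which frees the formyl group from the carbon that bears the amine. C9-C3 forms, which puts the formyl group on the ketone carbon. C5-C2 rises to a double bond. The reacting atoms C5, C2, C9 and C3 make up a ring of four at the transition state.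

What would a chemist guess from the drawings alone? The forecaster reasoned that the amino group on C5 would push electrons toward C2 and would in this way help C9-C2 break. It reasoned that the ketone carbon C9 should take up the migrating formyl carbon readily, and that a formyl group should migrate at low cost. The forecaster expected the opening of the small ring and the new enamine to make the product the more stable side, and it reasoned that this should keep the barrier below that of an acyl shift with no ring to open. It therefore expected C9-C2 to be further along in breaking than C9-C3 in forming, with both distances stretched and C9-C3 expected to be the longer one.

What does the saddle point look like? The calculation gives C9-C2 at 1.52 Å and C3-C5 at 2.22 Å and C9-C3 at 1.93 Å at the transition state. On the ring bond: the forecast of 2.15 Å for C9-C2 was 0.63 Å too long. On the new bond to the ketone carbon: the forecast of 2.25 Å for C9-C3 was 0.32 Å too long.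

Distances alone do not say how far a bond has come, and a common measure is needed: charges are IAO charges and bond orders are Wiberg bond orders in the IAO basis, at B3LYP-D3(BJ)/def2-SVP on the data set's geometries. On that measure C9-C2 has made 17% of its change in bond order at the transition state, and C9-C3 has made 44% of its change in bond order. On these two bonds: the blind forecast that C9-C2 would be further along than C9-C3 at the transition state does not hold: at the transition state, C9-C3 is further along than C9-C2. For the bond that holds the formyl group to the amine-bearing carbon, C3-C5 has made 69% of its change in bond order at the transition state. At the transition state, C9-C2 is less advanced than C3-C5. What of the ring bond and the double bond to be? The calculation gives a C9-C2 bond order of 0.82 at the transition state and a C5-C2 bond order of 1.05. Where does the charge sit on the ring bond's two carbons? The calculation shows C2 with a charge of -0.22 e and C9 with a charge of 0.31 e. Does the saddle point look like either side? On average the three forming and breaking bonds stand at 44% of their change in bond order, and this is a central transition state.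

Now the height of the step. For the numbers below, energies are given in electronic energy at B3LYP-D3/TZVP in the gas phase, unless something else is named, and a barrier is counted from the reactant as the data set optimised it on its own. The saddle point and the energies, at B3LYP-D3/TZVP, come from the RGD1 data set, which assigned the saddle point to this reaction with a trained classifier and reports no path followed from it at a DFT level; ours, on the data set's geometries, are the bond orders and charges, at B3LYP-D3(BJ)/def2-SVP. The data set lists this step in the opposite direction: the side told here as the reactant is the one that it lists as the product, and the barrier told here is counted from the data set's own energies of the saddle point and of that side. The calculation gives a barrier in electronic energy at B3LYP-D3/TZVP in the gas phase (above the reactant as the data set optimised it on its own) that comes to 45.6 kcal/mol. On the barrier: the blind forecast of 37.0 kcal/mol for the barrier in electronic energy at B3LYP-D3/TZVP in the gas phase (above the reactant as the data set optimised it on its own) was 8.6 kcal/mol too low. How do the two sides compare? The calculation gives a -30.3 kcal/mol reaction energy in electronic energy at B3LYP-D3/TZVP in the gas phase (between the molecules of the two sides, each as the data set optimised it on its own). For the way back it gives a 75.9 kcal/mol reverse barrier in electronic energy at B3LYP-D3/TZVP in the gas phase (above the product as the data set optimised it on its own).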